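Seeing `Fc1ccc(-c2nc3sc(nn3c2[C:8](=[CH2:9])[O:4][CH2:6][CH:7]=[CH2:5])C)cc1>>s1c(C)nn2c(c(-c3ccc(cc3)F)nc21)[C:8]([CH2:9][CH2:5][CH:7]=[CH2:6])=[O:4]`, the forecaster thought of a concerted shift of bonds. The reaction is the Claisen rearrangement of an allyl enol ether. In the reactant, C8 carries O4, the methylene end C9 and the fused heterocycle, while O4 carries the allyl chain of C6, C7 and C5. The ring carbon next to the one bearing C8 has a fluorophenyl group. In the product, C5-C9 is a new bond and C6-O4 is lost. C8-C9 becomes a single bond and O4-C8 turns into a double bond. C5-C7 turns into a single bond and C7-C6 turns into a double bond.

The forecaster reasoned that the strong carbonyl in the product should make the step clearly exothermic. The forecaster judged the unsubstituted parent to be the measure for the barrier. It reasoned that a conjugating substituent on C8 should stabilise a transition state with enolate-like character across O4, C8 and C9. The forecaster thought that such a substituent would also favour a more dissociative transition state. The forecaster expected the aryl group and the ring nitrogen to twist the heterocycle out of the vinyl plane, and that twist should limit the conjugation. The forecaster assumed that the unsubstituted allyl fragment would offer no extra help. The forecaster concluded that the barrier should lie below the parent value. The forecaster expected C6-O4 to stretch slightly beyond its length in the parent because of the substituent at C8. The forecaster expected C5-C9 to remain long, which would reflect a dissociative, asynchronous transition state.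

The origin of both energies and geometries is OrbMol v2, which is a neural network potential. Gas-phase electronic energy is meant, measured from the starting minimum. The energy balance of the step is a reaction energy of -21.1 kcal/mol between the two end minima. The calculation assigns the rearrangement a 28.8 kcal/mol barrier. The blind forecast of 27.0 kcal/mol for the barrier was 1.8 kcal/mol too low. One starting conformer stands behind the barrier.

The bonds come next. GFN2-xTB supplied the bond orders, of Wiberg's kind. Across the vinyl part, the optimised structure has a bond order of 1.45 for C8-C9 at the saddle beside a bond order of 1.31 for O4-C8. Across the allyl part, it has a bond order of 1.34 for C7-C6 and a bond order of 1.56 for C5-C7. The two bonds that break and form carry a bond order of 0.50 for C6-O4 and a bond order of 0.35 for C5-C9.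

For the carbon-oxygen bond, the computed geometries give C6-O4 measuring 1.43 Å at the start of the path and a C6-O4 distance of 1.85 Å at the transition state. The forecast of 2.00 Å for C6-O4 came out 0.15 Å too long. For the new carbon-carbon bond, they give a C5-C9 distance of 1.54 Å at the path's product end and a C5-C9 distance of 2.21 Å at the transition state. The guess of 2.35 Å for C5-C9 was 0.14 Å too long. The potential imitates ωB97M-V with def2-TZVPD. The energy of the saddle point was lowered by three tenths of a kcal/mol, a correction fitted to DFT on steps of this kind.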